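Start with what the drawings alone can settle. In the ring compound `CC(=O)OC[C:2]1=[CH:7]CCCC1`, a ring of six carbons, C2 and C7 are joined by the double bond. C2 carries the acetoxymethyl arm and no hydrogen. C7 carries one hydrogen and has a ring methylene beside it. The partner `[N-:8]=[N+:9]=[O:1]` is a chain of three atoms: N8 at one end with a formal negative charge, N9 in the middle with a formal positive charge, and O1 at the other end.

What has to be known next is which ends can meet. Each end of the chain can reach either carbon of the double bond, and that gives two ways to close a ring. One way is drawn as `[N-:8]=[N+:9]=[O:1].CC(=O)OC[C:2]1=[CH:7]CCCC1>>CC(=O)OC[C@@:2]12CCCC[C@@H:7]1[N:8]=[N:9][O:1]2`: O1-C2 forms and N8-C7 forms, and this is the acetoxymethyl-bearing carbon at oxygen path. The other way is drawn as `[N-:8]=[N+:9]=[O:1].CC(=O)OC[C:2]1=[CH:7]CCCC1>>CC(=O)OC[C@:2]12CCCC[C@H:7]1[O:1][N:9]=[N:8]2`: O1-C7 forms and N8-C2 forms, and this is the acetoxymethyl-bearing carbon at nitrogen path. Both products hold a new five-membered ring of C2, C7, N8, N9 and O1, and the chain stays whole inside it. In both, C2-C7 drops to a single bond and O1-N9 drops to a single bond.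

What would one expect from the structures alone? The forecaster reasoned that N8 would be the nucleophilic end of the chain and O1 the electrophilic end, but was probably mistaken: in nitrous oxide the terminal nitrogen is usually the electrophilic end and the oxygen the nucleophilic one. It expected the nitrogen end to bond to the ring ahead of the oxygen end. It reasoned that positive charge would build on the alkene carbon still unbonded, and that this carbon should be C2, the more substituted one. The forecaster argued that a quaternary centre at C2 would form more readily with the small oxygen atom as its partner. The forecaster expected that the acetoxymethyl-bearing carbon at oxygen path would have the lower barrier.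

Here the level is ωB97M-V/def2-TZVP//B3LYP-D3(BJ)/def2-SVP in the gas phase, energies are told in electronic energy and a barrier is measured from the separated molecules, save where something else is named. On the barriers, the blind forecast that the acetoxymethyl-bearing carbon at oxygen path would have the lower barrier does not hold: the barrier in electronic energy above the separated molecules at ωB97M-V/def2-TZVP//B3LYP-D3(BJ)/def2-SVP in the gas phase on the acetoxymethyl-bearing carbon at oxygen path, 29.1 kcal/mol, and that on the acetoxymethyl-bearing carbon at nitrogen path, 29.2 kcal/mol, are about the same.

How far apart, then, do the two saddle points lie? The barrier in electronic energy above the separated molecules at ωB97M-V/def2-TZVP//B3LYP-D3(BJ)/def2-SVP in the gas phase of the acetoxymethyl-bearing carbon at nitrogen path and that of the acetoxymethyl-bearing carbon at oxygen path lie 0.1 kcal/mol apart, which counts as about the same. The acetoxymethyl-bearing carbon at oxygen path and the acetoxymethyl-bearing carbon at nitrogen path lie too close to name a winner.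

A sceptic still wants to see the structures behind those energies, and to ask whether anything there separates the two paths. At each transition state the reacting atoms form a ring of five atoms. What do the two new bonds look like in each? By bond order is meant the Wiberg bond order in the IAO basis, by charge the IAO charge, at B3LYP-D3(BJ)/def2-SVP. One saddle point has lengths of 2.10 Å for O1-C2 and 2.00 Å for N8-C7 at the transition state of the acetoxymethyl-bearing carbon at oxygen path, and the other has lengths of 2.10 Å for O1-C7 and 2.02 Å for N8-C2 at the transition state of the acetoxymethyl-bearing carbon at nitrogen path. And where along each path do these saddle points stand? The transition state is central in both paths.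

What do the ends of the chain carry at these two points? At the oxygen end, the charge on O1 at the transition state of the acetoxymethyl-bearing carbon at oxygen path, -0.32 e, and that at the transition state of the acetoxymethyl-bearing carbon at nitrogen path, -0.30 e, are about the same. At the nitrogen end, the charge on N8 at the transition state of the acetoxymethyl-bearing carbon at oxygen path, -0.16 e, is more positive than that at the transition state of the acetoxymethyl-bearing carbon at nitrogen path, -0.19 e.

Do the two products tell the paths apart? The reaction energy in electronic energy between the separate, relaxed molecules of the two sides at ωB97M-V/def2-TZVP//B3LYP-D3(BJ)/def2-SVP in the gas phase on the acetoxymethyl-bearing carbon at oxygen path, -12.3 kcal/mol, and that on the acetoxymethyl-bearing carbon at nitrogen path, -13.2 kcal/mol, are about the same.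

One further question remains: what do the two barriers come to at the level of the geometries? The barrier in electronic energy above the separated molecules at B3LYP-D3(BJ)/def2-SVP in the gas phase on the acetoxymethyl-bearing carbon at oxygen path, 23.3 kcal/mol, and that on the acetoxymethyl-bearing carbon at nitrogen path, 23.2 kcal/mol, are about the same.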